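A: Start at the reactant end of the path, with the step as drawn: `C[BH-:8](C)[N+:4](C)=[CH2:1]>>C[B:8](C)[N:4](C)[CH3:1]`.

B: Read the left side for me.

A: B8 carries two methyl groups and H8, and it is joined to N4, which gives it four neighbours. N4 carries one methyl group and stands double-bonded to C1, a methylene end with two hydrogens. The drawing puts a formal minus charge on B8 and a formal plus charge on N4.

B: Now the right side.

A: B8 has three neighbours: its two methyl groups and N4. The former H8 now sits on C1, and C1 carries three hydrogens. N4 keeps its three neighbours. Both formal charges are gone.

B: Name the bonds that change as drawn.

A: One bond forms and one breaks: H8-C1 forms, B8-H8 breaks. C1-N4 drops to a single bond. B8-N4 is drawn single on both sides.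

B: Give the step its class.

A: The step drawn here, read from left to right, is a hydride shift from boron to carbon in the Lewis adduct of a borane and an imine. The step starts from the Lewis adduct of the borane and the imine, and the B-N bond stays; this calculation treats that adduct alone, in the gas phase.

B: Say what we watch along the path, and on what terms.

A: H8 with its two neighbours B8 and C1, through the bonds B8-H8 and H8-C1. Our convention for energies: the level is B3LYP-D3(BJ)/def2-SVP in the gas phase and the energies are given in electronic energy, unless something else is named; a barrier is counted from the minimum at the reactant end of the path. One more convention: by bond order is meant the Wiberg bond order in the IAO basis. The path has a single stage.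

B: Where does the transition state lie?

A: The transition state comes at 23% of the stretch of the path in which the bonds change.

B: How far have the bond changes come at the transition state?

A: Judged by how far the bond changes have come at the transition state, 15% on average (under 40% early, over 60% late), the transition state is early; the per cent of the stretch says where it lies on the way, which is another measure.

B: How high does the transition state stand?

A: The climb comes out as a 28.0 kcal/mol barrier in electronic energy above the minimum at the reactant end of the path at B3LYP-D3(BJ)/def2-SVP in the gas phase. Beside it stands a 27.1 kcal/mol barrier in electronic energy above the minimum at the reactant end of the path at ωB97M-V/def2-TZVP//B3LYP-D3(BJ)/def2-SVP in the gas phase.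

B: Where do B8-H8 and H8-C1 stand around there?

A: 25% into the stretch of the path in which the bonds change, the electronic energy at B3LYP-D3(BJ)/def2-SVP in the gas phase stands at 28.0 kcal/mol above the minimum at the reactant end of the path; H8-C1 is 1.90 Å long (bond order 0.12), B8-H8 is 1.27 Å long (0.75).

B: And past the top of the climb, what do H8-C1 and B8-H8 look like?

A: 77% into that stretch the energy stands at 5.6 kcal/mol; H8-C1 is 1.15 Å long (bond order 0.77), B8-H8 is 1.69 Å long (0.13). At 77% of that stretch the path is not yet at its end: the energy there lies 41.3 kcal/mol above the minimum at the product end of the path. For the whole step the calculation gives a -35.7 kcal/mol reaction energy in electronic energy between the minima at the two ends of the path at B3LYP-D3(BJ)/def2-SVP in the gas phase.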